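From the diene `Cl[C:7]1=[CH:8]C[CH:9]=[CH:3]1` and the aldehyde `FC[CH:2]=[O:5]`, four computed paths lead to a bridged product: how far have the new bonds come at each transition state, and how high is each barrier?

All four paths start from these same two molecules. In the diene, C7 carries the chlorine and is double-bonded to C8, C3 is double-bonded to C9, and a methylene group links C8 to C9. C8 and C9 are thus the two ends of the diene. In the aldehyde, C2 carries the fluoromethyl group and is double-bonded to O5.

The fork lies in which end of the diene meets which end of the aldehyde. On the para paths, drawn here for the endo para reaction as `Cl[C:7]1=[CH:8]C[CH:9]=[CH:3]1.FC[CH:2]=[O:5]>>FC[C@H:2]1[C@@H:9]2C[C@@H:8]([C:7](Cl)=[CH:3]2)[O:5]1`, C9-C2 and C8-O5 form. O5 ends up on the carbon next to the chlorine-bearing C7. On the meta paths, drawn for the endo meta reaction as `Cl[C:7]1=[CH:8]C[CH:9]=[CH:3]1.FC[CH:2]=[O:5]>>FC[C@@H:2]1[C@H:8]2C[C@H:9]([CH:3]=[C:7]2Cl)[O:5]1`, C8-C2 and C9-O5 form. There C2 ends up on the carbon next to C7.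

The rest of the change is common to both pairings. C2-O5 drops to a single bond, C3-C7 rises to a double bond, and C7-C8 and C9-C3 drop to single bonds. C8 and C9 become bridgeheads, joined by the methylene group, by the C3-C7 unit and by the O5-C2 unit.

Each pairing then comes in an endo and an exo form, and the reacting atoms form a ring of six atoms in all four transition states. The para products are `FC[C@@H:2]1[O:5][C@H:8]2C[C@@H:9]1[CH:3]=[C:7]2Cl` (endo) and `FC[C@H:2]1[O:5][C@H:8]2C[C@@H:9]1[CH:3]=[C:7]2Cl` (exo). The meta products are `FC[C@H:2]1[O:5][C@H:9]2[CH:3]=[C:7](Cl)[C@@H:8]1C2` (endo) and `FC[C@@H:2]1[O:5][C@H:9]2[CH:3]=[C:7](Cl)[C@@H:8]1C2` (exo). Within each pairing, the two products differ in the configuration at C2.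

How far has each new bond come? By bond order is meant the Wiberg bond order in the IAO basis, at B3LYP-D3(BJ)/def2-SVP. Start with the endo para reaction: C9-C2 has covered 52% of the way to its product bond order at the transition state of the endo para path, and C8-O5 has covered 36% of the way to its product bond order. The exo para reaction makes the same bonds: C9-C2 has covered 53% of the way to its product bond order at the transition state of the exo para path, and C8-O5 has covered 35% of the way to its product bond order. Turning to the meta pairing, C8-C2 has covered 53% of the way to its product bond order at the transition state of the endo meta path, and C9-O5 has covered 33% of the way to its product bond order. Its exo partner makes the same bonds: C8-C2 has covered 55% of the way to its product bond order at the transition state of the exo meta path, and C9-O5 has covered 31% of the way to its product bond order.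

How high are the barriers? Turning to the energies, here the level is ωB97M-V/def2-TZVP//B3LYP-D3(BJ)/def2-SVP in the gas phase, energies are told in electronic energy and a barrier is measured from the separated molecules, save where something else is named. In rising order of the barrier in electronic energy above the separated molecules at ωB97M-V/def2-TZVP//B3LYP-D3(BJ)/def2-SVP in the gas phase: the endo meta path, 15.7 kcal/mol; the exo meta path, 17.0 kcal/mol, and the endo para path, 17.9 kcal/mol, about the same; the exo para path, 19.7 kcal/mol. For the two meta paths, the barrier in electronic energy above the separated molecules at ωB97M-V/def2-TZVP//B3LYP-D3(BJ)/def2-SVP in the gas phase of the endo meta path lies 1.3 kcal/mol below that of the exo meta path. The endo meta path is favoured over the exo meta path, of the paths computed. Between the two endo paths, the barrier in electronic energy above the separated molecules at ωB97M-V/def2-TZVP//B3LYP-D3(BJ)/def2-SVP in the gas phase of the endo para path lies 2.2 kcal/mol above that of the endo meta path. For the remaining pair of endo meta and exo para, the barrier in electronic energy above the separated molecules at ωB97M-V/def2-TZVP//B3LYP-D3(BJ)/def2-SVP in the gas phase of the endo meta path lies 4.0 kcal/mol below that of the exo para path.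

What do the transition states look like side by side? As to their place on the path, the transition state is central in all four paths. Which new bond has come further on the exo para, exo meta and endo meta paths? At the transition state of the exo para path, C8-O5 is less advanced than C9-C2. Likewise, at the transition state of the exo meta path, C9-O5 is less advanced than C8-C2, and C8-C2 is further along than C9-O5 at the transition state of the endo meta path.

What synchronicity does each saddle point have? The para reactions show a synchronicity of 0.82 at the transition state of the endo para path and a synchronicity of 0.80 at the transition state of the exo para path. The meta reactions show a synchronicity of 0.78 at the transition state of the endo meta path and a synchronicity of 0.73 at the transition state of the exo meta path.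

What reaction energies go with the four products? The endo para product comes with a reaction energy on the endo para path of -14.8 kcal/mol in electronic energy between the separate, relaxed molecules of the two sides at ωB97M-V/def2-TZVP//B3LYP-D3(BJ)/def2-SVP in the gas phase. The exo para product has a reaction energy on the exo para path of -14.2 kcal/mol in electronic energy between the separate, relaxed molecules of the two sides at ωB97M-V/def2-TZVP//B3LYP-D3(BJ)/def2-SVP in the gas phase. The exo meta product has a reaction energy on the exo meta path of -14.9 kcal/mol in electronic energy between the separate, relaxed molecules of the two sides at ωB97M-V/def2-TZVP//B3LYP-D3(BJ)/def2-SVP in the gas phase. The endo meta product comes with a reaction energy on the endo meta path of -15.4 kcal/mol in electronic energy between the separate, relaxed molecules of the two sides at ωB97M-V/def2-TZVP//B3LYP-D3(BJ)/def2-SVP in the gas phase.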